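A: Here is what met the first glance: `C=C[CH2:6][N+:2]([O-:4])=[CH2:1]>>C=C[CH2:6][CH2:1][N:2]=[O:4]`. The forecaster thought of a shift: C6 would move from N2 to C1.

B: What does the drawing itself give?

A: In the reactant C6, which bears the vinyl group, is bonded to N2, and N2 carries O4 and a double bond to C1. In the product C6 is bonded to C1, and N2 has a double bond to O4. So C6-C1 forms and C6-N2 breaks, C1-N2 drops to a single bond and N2-O4 rises to a double bond.

B: And the transition state, seen from there?

A: The forecaster pictured C6 bound partly to both N2 and C1. It reasoned that such a concerted shift across a carbon-nitrogen double bond would be symmetry-hindered.

B: Would anything in the structure help?

A: Two things, in the forecaster's view. The vinyl group should spread any partial cationic or radical character on C6, which should make C6-N2 cheaper to loosen. The forecaster mistakenly thought that the oxygen on N2 should help as well by taking up electron density, but this anionic oxygen is a donor, which gives up density as N2-O4 becomes a double bond.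

B: Enough to make the shift easy?

A: The forecaster judged that the symmetry problem would outweigh both helps.

B: What about the two partial bonds?

A: The forecaster expected C6-C1 to be the longer of them, since C6 should leave nitrogen somewhat ahead of bonding to carbon.

B: And where along the path would the transition state lie?

A: The forecaster reasoned that the step would not be strongly exothermic and that the two partial bonds would be of comparable extension. It concluded that the transition state should be central.

B: Now the calculation. How high is the climb?

A: Barriers are counted from the minimum at the reactant end of the path; unless something else is named they are given in electronic energy, in the gas phase, at M06-2X/def2-TZVP//B3LYP-D3(BJ)/def2-SVP. The calculation gives the shift a barrier in electronic energy above the minimum at the reactant end of the path at M06-2X/def2-TZVP//B3LYP-D3(BJ)/def2-SVP in the gas phase that comes to 61.6 kcal/mol. The blind forecast of 40.0 kcal/mol for the barrier in electronic energy above the minimum at the reactant end of the path at M06-2X/def2-TZVP//B3LYP-D3(BJ)/def2-SVP in the gas phase came out 21.6 kcal/mol too low. Across the whole step it then has a 2.4 kcal/mol reaction energy in electronic energy between the minima at the two ends of the path at M06-2X/def2-TZVP//B3LYP-D3(BJ)/def2-SVP in the gas phase.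

B: Take the bond that breaks.

A: The migrating carbon starts out with C6-N2 measuring 1.51 Å at the reactant end of the path. Next comes C6-N2 measuring 2.16 Å at the transition state. The forecast of 2.00 Å for C6-N2 came out 0.16 Å too short.

B: And the bond that forms?

A: The optimised structure has C6-C1 measuring 2.31 Å. The forecast of 2.20 Å for C6-C1 came out 0.11 Å too short, which counts as a hit. The path closes with C6-C1 measuring 1.54 Å at the product end of the path.

B: How far has each bond come in bond order?

A: The bond orders are of Wiberg's kind, in the IAO basis and the charges are IAO charges, at B3LYP-D3(BJ)/def2-SVP. The computed structure carries a bond order of 0.34 for C6-C1 at the transition state and a bond order of 0.28 for C6-N2. C6-C1 stands at 34% of its change in bond order, and C6-N2 stands at 70% of its change in bond order.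

B: What of the nitrogen's bonds to O4 and C1?

A: They show a bond order of 1.54 for N2-O4 and a bond order of 1.42 for C1-N2.

B: Where does the charge sit on the atoms of the drawn double bond?

A: The nitrogen starts with 0.29 e on N2 at the reactant end of the path and then has 0.08 e on N2 at the transition state. For the carbon the pair is -0.29 e on C1 at the reactant end of the path and -0.18 e on C1 at the transition state.

B: What does the motion over the top look like?

A: The transition state has a single imaginary frequency of 654i cm-1. Of the stretching of the two forming and breaking bonds in the imaginary mode, C6-C1 makes up 72%.

B: What, then, is the look of the transition state?

A: Along the path the bonds change in one stage. At the transition state, C6-N2 is further along than C6-C1. On average the two forming and breaking bonds stand at 52% of their change in bond order at the transition state. The blind forecast that the transition state would be central holds: the transition state is central.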